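`CC(=O)N(C)c1ccc[n:1][c:8]1[N:9]=[N+:6]=[N-:7]`

Both molecules carry an azide on C8, the ring carbon bonded to the pyridine nitrogen N1. N9 is the azide nitrogen bonded to C8, N6 the middle one and N7 the terminal one. In `CC(=O)N(C)c1ccc[n:1][c:8]1[N:9]=[N+:6]=[N-:7]` the ring carbon on the other side of C8 bears an acetyl(methyl)amino group, and in `CCc1cccnc1N=[N+]=[N-]` the same carbon bears an ethyl group. Everything else is identical.

In both members N1-N7 forms. The products, `CC(=O)N(C)c1ccc[n:1]2[n:7][n:6][n:9][c:8]12` and `CCc1ccc[n:1]2[n:7][n:6][n:9][c:8]12`, carry a five-membered ring of four nitrogens and one carbon, fused to the six-membered ring. The varied group thus stands next to C8 and meta to N1, and on no azide nitrogen.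

From the structures alone, the forecaster reasoned that the ethyl group would push a little electron density into the ring and make N1 slightly more nucleophilic. The forecaster expected the acetyl(methyl)amino group to twist out of conjugation with the ring and to drain density from the ring and from N1. It thought that this group would also raise the energy of the cyclizing arrangement relative to the relaxed reactant. The forecaster concluded that both effects should point the same way and that the ethyl member should have the lower barrier, and it also guessed the size of the gap.

Energies are given in electronic energy at ωB97M-V/def2-TZVP//B3LYP-D3(BJ)/def2-SVP in the gas phase, unless something else is named, and a barrier is counted from the reactant at its lowest located minimum. Now the order of the two barriers. The blind forecast that the ethyl member would have the lower barrier holds: the barrier in electronic energy above the reactant at its lowest located minimum at ωB97M-V/def2-TZVP//B3LYP-D3(BJ)/def2-SVP in the gas phase for the acetyl(methyl)amino member, 21.1 kcal/mol, is higher than that for the ethyl member, 19.3 kcal/mol.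

Next, the effect of the change itself: the barrier in electronic energy above the reactant at its lowest located minimum at ωB97M-V/def2-TZVP//B3LYP-D3(BJ)/def2-SVP in the gas phase of the acetyl(methyl)amino member lies 1.8 kcal/mol above that of the ethyl member. The blind forecast of 1.5 kcal/mol for the gap by which the ethyl member would lie below the other, both barriers taken in electronic energy above the reactant at its lowest located minimum at ωB97M-V/def2-TZVP//B3LYP-D3(BJ)/def2-SVP in the gas phase, came out 0.3 kcal/mol too small, which counts as a hit.

What does each transition state look like? The bond to ask about is N1-N7, the one new bond of the step. By bond order is meant the Wiberg bond order in the IAO basis, at B3LYP-D3(BJ)/def2-SVP. For this new bond, the share of its change in bond order that N1-N7 has made at the transition state of the ethyl member, 35%, and that at the transition state of the acetyl(methyl)amino member, 35%, are about the same. The transition state is early in both members.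

Where does the step end? The reaction energy in electronic energy between the separate, relaxed molecules of the two sides at ωB97M-V/def2-TZVP//B3LYP-D3(BJ)/def2-SVP in the gas phase for the acetyl(methyl)amino member, -4.0 kcal/mol, is higher than that for the ethyl member, -6.1 kcal/mol.

One more look at the two barriers closes the comparison: the barrier in electronic energy above the reactant at its lowest located minimum at B3LYP-D3(BJ)/def2-SVP in the gas phase for the acetyl(methyl)amino member, 21.1 kcal/mol, is higher than that for the ethyl member, 19.5 kcal/mol.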